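Let us start with what is on the board. On one side we have `O=[C:1]=[CH:4]F`: C1 carries the ketene oxygen, and C4 next to it carries a fluorine and a hydrogen. On the other side we have `[O:6]=[CH:5]CCc1ccccc1`: C5 is the aldehyde carbon, it carries a hydrogen and a two-carbon chain ending in a phenyl ring, and O6 is its carbonyl oxygen.

Now we draw the new connections. C4-C5 forms and C1-O6 forms. The drawn product is a four-membered lactone.

Where is the fork, then? The bonds are the same on both paths, and each path goes by the name of its product: the cis lactone path ends at `O=[C:1]1[O:6][C@@H:5](CCc2ccccc2)[C@H:4]1F`, the trans lactone path at `O=[C:1]1[O:6][C@H:5](CCc2ccccc2)[C@H:4]1F`. As drawn, the two lactones differ in their configuration at C5. The groups that tell them apart are the fluorine on C4 and the chain on C5.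

What would someone expect with only these drawings to go on? The forecaster reasoned that fluorine would ask little of the chain on C5 even with the two on the same side of the ring. The forecaster thought that the fluorine could offer a stabilising electrostatic contact to C5 as the chain leaned over it. The forecaster argued that the closing of the ring should carry the group on C4 to the same side as the chain. The forecaster judged that the flexible chain would limit any penalty for the cis arrangement. The forecaster expected that the cis lactone path would have the lower barrier.

Energies are given in electronic energy at ωB97M-V/def2-TZVP//B3LYP-D3(BJ)/def2-SVP in the gas phase, unless something else is named, and a barrier is counted from the separated molecules. The blind forecast that the cis lactone path would have the lower barrier does not hold: the barrier in electronic energy above the separated molecules at ωB97M-V/def2-TZVP//B3LYP-D3(BJ)/def2-SVP in the gas phase on the trans lactone path, 10.9 kcal/mol, and that on the cis lactone path, 11.9 kcal/mol, are about the same.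

Setting the two paths side by side on their common zero, the barrier in electronic energy above the separated molecules at ωB97M-V/def2-TZVP//B3LYP-D3(BJ)/def2-SVP in the gas phase of the cis lactone path and that of the trans lactone path lie 1.0 kcal/mol apart, which counts as about the same. The trans lactone path and the cis lactone path lie too close to name a winner.

Where do the two paths end up? The reaction energy in electronic energy between the separate, relaxed molecules of the two sides at ωB97M-V/def2-TZVP//B3LYP-D3(BJ)/def2-SVP in the gas phase on the trans lactone path, -46.2 kcal/mol, and that on the cis lactone path, -46.2 kcal/mol, are about the same.

Now we walk along each path to its saddle point and look at the structures there. By bond order is meant the Wiberg bond order in the IAO basis, by charge the IAO charge, at B3LYP-D3(BJ)/def2-SVP. The transition state is early in both paths.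

We put the new bond between C1 and O6 on the board for both paths: the share of its change in bond order that C1-O6 has made at the transition state of the trans lactone path, 41%, is larger than that at the transition state of the cis lactone path, 34%. Next we write the charge on that same oxygen beside it: the charge on O6 at the transition state of the cis lactone path, -0.40 e, is more negative than that at the transition state of the trans lactone path, -0.35 e. Over on the fluorine-bearing carbon, the optimised structures carry C4 with a charge of -0.01 e at the transition state of the cis lactone path and C4 with a charge of -0.03 e at the transition state of the trans lactone path. For the remaining entries on our list, the two paths are about the same in the share of its change in bond order that C4-C5 has made, the charge on C1 and the charge on C5, all at the transition state.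

We close the board with one further pair of barriers: the barrier in electronic energy above the separated molecules at B3LYP-D3(BJ)/def2-SVP in the gas phase on the trans lactone path, 6.5 kcal/mol, is lower than that on the cis lactone path, 7.6 kcal/mol.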